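What exactly changes, bond by bond, when this selenoxide comes apart into two molecules?

Take the reaction as drawn, `C[Se@:3]([CH2:7][CH3:2])=[O:1]>>[CH2:2]=[CH2:7].C[Se:3][OH:1]`. The step drawn here, read from left to right, is a selenoxide syn elimination.

Start on the left and read what sits on selenium. The single reactant, `[CH3:2][CH2:7][Se@@:3](C)=[O:1]`, has three groups on Se3: an unlabelled methyl group, an ethyl group and O1, which is joined to Se3 by a double bond. The ethyl group is attached through C7, a methylene carbon that bears two hydrogens and is bonded to both Se3 and C2. C2 is the end of the chain, a carbon with three hydrogens, and one of these is named H2. The drawing marks Se3 as a stereocentre. The methyl group on Se3 carries no label, and it stays on Se3 on both sides of the arrow.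

The reacting atoms are therefore O1, Se3, C7, C2 and H2. On the left, H2 is bonded to C2, and O1 is bonded to Se3 alone. Now read across the arrow. H2-O1 forms as a new bond. H2-C2 breaks, and C7-Se3 breaks in the same step. C2-C7 rises to a double bond. Se3-O1 drops to a single bond. At the saddle point, the reacting atoms form a ring of five atoms.

One molecule has become two. Ethene, `[CH2:2]=[CH2:7]`, holds the new double bond, and C2 and C7 are now methylene ends. The second product, `C[Se:3][OH:1]`, has a new hydroxyl group on Se3, which now bears two single bonds.

B3LYP-D3(BJ)/def2-SVP, gas phase, for energies, geometries and harmonic frequencies alike; in this class one molecule passes through the saddle point, and both barriers count from the reactant at its lowest located minimum. The energy that vibrations keep at absolute zero, the zero-point energy, differs between starting point and saddle point: that difference is added. A correction of -3.4 kcal/mol leads from 18.9 kcal/mol in electronic energy to 15.5 kcal/mol with zero-point energy. 69 reactions counted for the class: a median correction of -3.6 kcal/mol, four in five between -3.9 kcal/mol and -3.3 kcal/mol. Taking 3.6 kcal/mol off the electronic barrier of each of these reactions gave the one with zero-point energy to within 0.3 kcal/mol in at least four cases in five: the margin to keep. Here: 18.9 kcal/mol less 3.6 kcal/mol leaves 15.3 kcal/mol, against 15.5 kcal/mol computed: 0.2 kcal/mol apart, inside the margin.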